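`C[S@@:2](=[N:6]C(=O)C#N)[C:5](C)(C)[CH3:9]`

H9-N6 has to form, and H9-C9 and C5-S2 have to break, in `C[S@@:2](=[N:6]C(=O)C#N)[C:5](C)(C)[CH3:9]>>C[S:2][NH:6]C(=O)C#N.C[C:5](C)=[CH2:9]`. As drawn, from left to right, this step is a syn elimination of a sulfilimine over five centres, the nitrogen taking the beta hydrogen, giving an alkene and a sulfenamide. The reactant is a single molecule. Its sulfur, S2, carries three groups: a methyl group, a tert-butyl group attached through C5, and N6, joined by a bond drawn double. The drawing also fixes the configuration at this sulfur. The only other group on N6 is an acyl group, whose carbonyl carbon also bears a cyano group. C5 is the quaternary carbon of the tert-butyl group: besides S2, it bears two methyl groups and C9, itself a methyl carbon whose three hydrogens include H9. Read along the drawn bonds, the reacting atoms form the chain H9, C9, C5, S2, N6. The products are two molecules. In the alkene, C9-C5 rises to a double bond, and C9 is now a methylene end. In the sulfenamide, S2 bears two single bonds, one to its methyl group and one to N6, and N6 now carries the former H9 beside the acyl group. Measured from the reactant at its lowest located minimum, the two barriers share one level, B3LYP-D3(BJ)/def2-SVP, which also gave geometries and harmonic frequencies; the gas counts as ideal, 1 atm, 298.15 K; in this class one molecule passes through the saddle point. To the electronic barrier are added the changes in zero-point energy and thermal enthalpy and the entropy term, which is minus the temperature times the change in entropy. The electronic barrier of this step, 21.2 kcal/mol, becomes 17.1 kcal/mol in free energy: the correction amounts to -4.1 kcal/mol. -0.4 kcal/mol is the entropy term by itself: translation and nearly all rotation of the single molecule carry through to the saddle point unchanged. The corrections of 95 counted steps of the class have a median of -3.6 kcal/mol; four fifths lie from -4.2 kcal/mol to -3.1 kcal/mol; the step told here lies inside that range. Taking 3.6 kcal/mol off the electronic barrier of each of these steps gave the one in free energy to within 0.6 kcal/mol in at least four cases in five: the margin to keep. The rule's answer for this step is 17.6 kcal/mol, the calculated barrier 17.1 kcal/mol; they part by 0.5 kcal/mol: inside the margin. On the same geometries the more reliable ωB97M-V/def2-TZVP gives this step an electronic barrier of 33.2 kcal/mol.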